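Start with the groups on the reacting atoms, read straight off the drawing: `C[c:8]1[n:10][n:4][cH:1][n:3][n:6]1.C/[CH:5]=[CH:2]/C>>C[C@@:8]12[N:10]=[N:4][C@@H:1]([N:3]=[N:6]1)[C@@H:2](C)[C@@H:5]2C`. As drawn, from left to right, this step is a Diels-Alder reaction of an azine with an alkene. The azine `C[c:8]1[n:10][n:4][cH:1][n:3][n:6]1` is a six-membered ring of four nitrogens and two carbons, and its atoms run C8, N10, N4, C1, N3, N6 and back to C8. The two ring carbons stand opposite each other, and both of them react. C8 carries a methyl group and C1 carries a hydrogen, so the two reacting ends of the ring differ. Each ring carbon has two nitrogens beside it: N10 and N6 at C8, N4 and N3 at C1. These four nitrogens carry no substituent. The alkene `C/[CH:5]=[CH:2]/C` is a chain of four carbons with its double bond in the middle, between C5 and C2. Each of these two carbons bears one methyl group and one hydrogen, and the two methyl groups are drawn trans. The two ends of the alkene carry the same groups.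

Two bonds form, C8-C5 and C1-C2, and no bond breaks. C5-C2 drops to a single bond. In the ring, C8-N10 drops to a single bond, C8-N6 drops to a single bond, N4-C1 drops to a single bond and N3-C1 drops to a single bond. N10-N4 rises to a double bond, and N6-N3 rises to a double bond. The product `C[C@@H:2]1[C@H:1]2[N:4]=[N:10][C@:8](C)([N:6]=[N:3]2)[C@H:5]1C` keeps every atom of both molecules and is bicyclic: C8 and C1 are the bridgeheads, joined by three bridges of two atoms each, two of nitrogen and one of carbon. C8 now bears its methyl group, two nitrogens and C5. C1 now bears its hydrogen, two nitrogens and C2. C5 and C2 each keep their methyl group and hydrogen.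

In this class two molecules meet at the saddle point; level, geometries and harmonic frequencies: B3LYP-D3(BJ)/def2-SVP, gas phase; both barriers count from the separated molecules. Vibrations keep half a quantum each even at absolute zero: the zero-point energy; its change on the way to the saddle point goes into the barrier. The barrier goes from 10.4 kcal/mol in electronic energy to 12.7 kcal/mol with zero-point energy: by +2.3 kcal/mol. In the 223 reactions counted for this class the median correction is +1.8 kcal/mol, four in five from +1.5 kcal/mol to +2.1 kcal/mol. A margin of 0.3 kcal/mol around the electronic barrier plus 1.8 kcal/mol took in at least four in five of these reactions: keep it for a further reaction. 10.4 kcal/mol plus 1.8 kcal/mol makes 12.2 kcal/mol; computed: 12.7 kcal/mol; the gap, 0.5 kcal/mol, lies outside the margin.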